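`[H]/[N:3]=[CH:8]/N.[H]/N=C\N(C)C[CH3:5]`

Notes to self, for the next time I open this one. Four atoms form the ring in which the bonds change: C5, H5, N3 and C8. The reaction as drawn is `[H]/[N:3]=[CH:8]/N.[H]/N=C\N(C)C[CH3:5]>>[H]/N=C\N(C)C[CH2:5][CH:8](N)[NH2:3]`.

Reading it slowly. One molecule is `[H]/[N:3]=[CH:8]/N`: C8 carries an amino group and one hydrogen, and it is doubly bonded to N3, which carries a hydrogen of its own. The other molecule is `[H]/N=C\N(C)C[CH3:5]`: C5 is the methyl end of an ethyl group, and H5 is one of its three hydrogens. That ethyl group stands on a nitrogen that also bears a methyl group. The carbon-nitrogen double bond at the other end of this molecule is drawn the same on both sides of the arrow, and none of its atoms has a label.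

On the right, `[H]/N=C\N(C)C[CH2:5][CH:8](N)[NH2:3]` has C5 bonded to C8, and the former H5 bonded to N3. C8 now carries two amino groups. Going round the ring: C5 to H5, H5 to N3, N3 to C8, C8 back to C5. C8-C5 forms, N3-H5 forms, C5-H5 breaks, and C8-N3 drops to a single bond. That makes two bonds formed and one broken, plus one change of order.

Open questions for the walk along the path. Where does the transition state lie? How high is it? Do the bonds change together, or one after the other?

Conventions, to have them in one place: the bond orders are of Wiberg's kind, in the IAO basis and the charges are IAO charges. Unless something else is named, an energy here is an electronic energy at B3LYP-D3(BJ)/def2-SVP in the gas phase, and a barrier is counted from the complex of the two partners.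

Now the path, from the reactant end. Is H5 attached to C5 or to N3 at this stop, and how wide is the gap between C5 and C8? At 25% of the stretch of the path in which the bonds change the electronic energy at B3LYP-D3(BJ)/def2-SVP in the gas phase is 73.7 kcal/mol above the complex of the two partners, with C8-C5 at 3.15 Å (bond order 0.02), N3-H5 at 1.07 Å (0.74), C5-H5 at 2.27 Å (0.15).

Next to find is the top of the climb. The transition state comes at 32% of the stretch of the path in which the bonds change, and judged by how far the bond changes have come, the transition state is late. The climb comes out as a 76.5 kcal/mol barrier in electronic energy above the complex of the two partners at B3LYP-D3(BJ)/def2-SVP in the gas phase. Right beside it stands a 76.0 kcal/mol barrier in electronic energy above the complex of the two partners at ωB97M-V/def2-TZVP//B3LYP-D3(BJ)/def2-SVP in the gas phase.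

Now the sequence, taking the three bonds around the ring one pair at a time. Along the path the bonds change in one stage. Along the path C5-H5 and N3-H5 change together, and along the path C5-H5 changes before C8-C5. The marks to note down are these: C5-H5 reaches half of its change at 11% of the stretch of the path in which the bonds change, and C8-C5 reaches half of its change at 63% of that stretch.

Then the thing to look at, in the same stretch, is the gap between C5 and C8 and the distances from H5 to N3 and to C5. At 100% of the stretch of the path in which the bonds change the electronic energy at B3LYP-D3(BJ)/def2-SVP in the gas phase is 33.7 kcal/mol above the complex of the two partners, with C8-C5 at 1.92 Å (bond order 0.81), N3-H5 at 1.02 Å (0.93), C5-H5 at 2.95 Å (0.00).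

At 100% of that stretch the path is not yet at its end: the energy there lies 31.5 kcal/mol above the minimum at the product end of the path. The calculation gives a reaction energy of 2.2 kcal/mol in electronic energy between the minima at the two ends of the path at B3LYP-D3(BJ)/def2-SVP in the gas phase.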